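Start from the drawing: `CC(C)/[CH:6]=[S+:7]/[O-:2].c1csc([CH:4]=[CH2:5])c1>>CC(C)[C@H:6]1[S:7][O:2][C@@H:4](c2cccs2)[CH2:5]1`. One partner, `CC(C)/[CH:6]=[S+:7]/[O-:2]`, carries an isopropyl group on C6, and S7 stands between C6 and O2. The other partner, `[CH2:5]=[CH:4]c1cccs1`, carries the 2-thienyl ring on C4, and C5 is its bare methylene end. Two bonds form, C6-C5 and O2-C4, and a ring of five atoms closes: C6, S7, O2, C4, C5.

The second member swaps the alkene for `C=Cc1ccco1`, giving `CC(C)/[CH:6]=[S+:7]/[O-:2].c1coc([CH:4]=[CH2:5])c1>>CC(C)[C@@H:6]1[S:7][O:2][C@H:4](c2ccco2)[CH2:5]1`. Ring sulfur becomes ring oxygen, and everything else stays the same. The changed group stands directly on C4, an atom that gains a bond. The swapped heteroatom itself is further off, next to the ring carbon bonded to C4.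

The forecaster reasoned that the alkene would be the nucleophilic partner. The forecaster argued that the ring would push electron density into the alkene and would support positive character at C4. It thought a furan ring would do this more readily than a thiophene ring, since its oxygen lone pair should conjugate more effectively. The forecaster expected the 2-furyl member to have the lower barrier. It judged that the gap would be one of degree, since both rings should be decent donors.

Unless something else is named, an energy here is an electronic energy at ωB97M-V/def2-TZVP on geometries from B3LYP-D3(BJ)/def2-SVP in the gas phase, and a barrier is counted from the separated molecules. Concerning the ordering of the pair, the blind forecast that the 2-furyl member would have the lower barrier holds: the barrier in electronic energy above the separated molecules at ωB97M-V/def2-TZVP//B3LYP-D3(BJ)/def2-SVP in the gas phase for the 2-furyl member, 13.9 kcal/mol, is lower than that for the 2-thienyl member, 16.1 kcal/mol. The blind forecast of 2.0 kcal/mol for the gap by which the 2-furyl member would lie below the other, both barriers taken in electronic energy above the separated molecules at ωB97M-V/def2-TZVP//B3LYP-D3(BJ)/def2-SVP in the gas phase, came out 0.2 kcal/mol too small, which counts as a hit. Put as one number, the barrier in electronic energy above the separated molecules at ωB97M-V/def2-TZVP//B3LYP-D3(BJ)/def2-SVP in the gas phase of the 2-thienyl member lies 2.2 kcal/mol above that of the 2-furyl member.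

Now each member's transition state. Bond orders are Wiberg bond orders in the IAO basis and charges are IAO charges, at B3LYP-D3(BJ)/def2-SVP. The bond to look at now is O2-C4, the one that ends on the substituted carbon. The share of its change in bond order that O2-C4 has made at the transition state of the 2-thienyl member, 18%, is larger than that at the transition state of the 2-furyl member, 12%. Then C6-C5, the other forming bond. At the transition state of the 2-thienyl member, O2-C4 is less advanced than C6-C5, and at the transition state of the 2-furyl member, O2-C4 is less advanced than C6-C5. The two members are about the same in the share of its change in bond order that C6-C5 has made and the charge on C5, all at the transition state.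

On to the charges. At C4 itself, the charge on C4 at the transition state of the 2-thienyl member, -0.09 e, is more positive than that at the transition state of the 2-furyl member, -0.13 e. At the two ends of the other partner, the 2-thienyl member shows C6 with a charge of -0.28 e at the transition state of the 2-thienyl member and O2 with a charge of -0.76 e. The 2-furyl member shows C6 with a charge of -0.30 e at the transition state of the 2-furyl member and O2 with a charge of -0.78 e.

As for the place on the path, the transition state is early in both members. Where the step ends, the reaction energy in electronic energy between the separate, relaxed molecules of the two sides at ωB97M-V/def2-TZVP//B3LYP-D3(BJ)/def2-SVP in the gas phase for the 2-thienyl member, -34.7 kcal/mol, is lower than that for the 2-furyl member, -32.8 kcal/mol. For later reference, the barrier in electronic energy above the separated molecules at B3LYP-D3(BJ)/def2-SVP in the gas phase for the 2-furyl member, 3.0 kcal/mol, and that for the 2-thienyl member, 3.6 kcal/mol, are about the same.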